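Start with the groups on the reacting atoms. The step as drawn is `Cl[C:8]([C@H:9](c1ccccc1)[CH2:4][CH:2]=[CH2:6])=[CH2:3]>>Cl/[C:8](=[CH:9]\c1ccccc1)[CH2:3][CH2:6][CH:2]=[CH2:4]`. On the left side, C8 carries a chlorine atom and stands in a double bond to C3, a methylene end. Its neighbour C9 carries a phenyl group and one hydrogen, and it is a stereocentre. From C9 a chain runs through the methylene carbon C4 to C2, and C2 stands in a double bond to C6, another methylene end. The chain C3, C8, C9, C4, C2, C6 holds six carbon atoms, and its two ends are the atoms of the new bond.

On the right side, the chlorine atom is still on C8 and the phenyl group is still on C9, and these two carbons are now joined by a double bond. C3 and C6 are linked methylene carbons in the chain between C8 and C2, and C4 has become a methylene end in a double bond to C2.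

Reading across the arrow, C6-C3 forms and C4-C9 breaks. C2-C4 rises to a double bond. C9-C8 rises to a double bond. C6-C2 drops to a single bond. C8-C3 drops to a single bond. The step drawn here, read from left to right, is a Cope rearrangement.

Now for the path itself. For everything that comes, unless the sentence names something else, read every energy as electronic energy at B3LYP-D3(BJ)/def2-SVP in the gas phase and every barrier as measured from the minimum at the reactant end of the path. For the bonds, the bond orders are of Wiberg's kind, in the IAO basis and the charges are IAO charges. Where do C6 and C3 stand relative to each other on the path, and C4 and C9? Once 26% of the stretch of the path in which the bonds change lies behind, the electronic energy at B3LYP-D3(BJ)/def2-SVP in the gas phase has come to 28.0 kcal/mol above the minimum at the reactant end of the path; C6-C3 measures 2.51 Å (bond order 0.11), C4-C9 measures 1.91 Å (0.73).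

Where does the transition state lie? The transition state lies at 51% of the stretch of the path in which the bonds change. In the calculation the reacting atoms C3, C8, C9, C4, C2 and C6 form a ring of six atoms there, in a boat.

How high does the transition state stand? The calculation puts it at a 35.2 kcal/mol barrier at B3LYP-D3(BJ)/def2-SVP in the gas phase, in electronic energy, above the minimum at the reactant end of the path. Beside that stands a 43.4 kcal/mol barrier at ωB97M-V/def2-TZVP//B3LYP-D3(BJ)/def2-SVP in the gas phase, in electronic energy, above the minimum at the reactant end of the path.

How far has the change in bond order come at the transition state? The two forming and breaking bonds have made 48% of their change in bond order at the transition state, on average: by that measure (under 40% early, over 60% late) it is central; where it lies on the way, in per cent of the stretch, is another measure. The path has a single stage.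

And where do C6, C3, C4 and C9 stand beyond the transition state? Once 99% of the stretch of the path in which the bonds change lies behind, the electronic energy at B3LYP-D3(BJ)/def2-SVP in the gas phase has come to 12.1 kcal/mol above the minimum at the reactant end of the path; C6-C3 measures 1.66 Å (bond order 0.91), C4-C9 measures 2.62 Å (0.04). The path goes on beyond the point at 99% of that stretch: the energy there is still 15.5 kcal/mol above the minimum at the product end of the path. The step has a reaction energy of -3.4 kcal/mol at B3LYP-D3(BJ)/def2-SVP in the gas phase, in electronic energy, between the minima at the two ends of the path.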